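How high is the barrier when the substrate meets the bromoethane in `c12c(n[c:2](n1-c1nc3c(o1)ccc(F)c3)[O-:6])CCCC2.C[CH2:7][Br:5]>>c1(ccc2oc(-n3[c:2]([O:6][CH2:7]C)nc4CCCCc34)nc2c1)F.[Br-:5]`, and what does the transition state look like?

Begin with the groups on the reacting atoms. O6 carries the negative charge and sits on C2. C2 lies between the two nitrogens of a five-membered ring. One of those nitrogens bears a fluorinated fused ring system through a carbon atom. The other two atoms of the five-membered ring are shared with a six-membered ring that holds four methylene groups. On the other partner, C7 is a methylene carbon bearing a methyl group and Br5. As drawn, O6-C7 forms and C7-Br5 breaks. As drawn, the step is an SN2 attack on an alkyl halide by an aryloxide.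

Now for what one would expect from these structures. The forecaster reasoned that the charge on O6 would be shared with the ring nitrogen. It reasoned that the fluorinated group would draw off further density. The forecaster concluded that O6 would be a much weaker attacker than a simple alkoxide oxygen. Such an anion should need a considerably bigger barrier than a localized alkoxide. The forecaster pictured a roughly central transition state for so weak an attacker.

Now the transition state itself. Take the forming bond: the optimised structure shows an O6-C7 distance of 2.02 Å at the transition state, and the product has an O6-C7 length of 1.46 Å at the path's product end. The blind guess of 2.00 Å for O6-C7 at the saddle point ended up 0.02 Å too short.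

The breaking bond comes next, with C7-Br5 measuring 1.98 Å at the path's start and C7-Br5 at 2.52 Å at the saddle point. The forecast of 2.38 Å for C7-Br5 turned out 0.14 Å too short.

Lengths are one measure, and bond orders are another. GFN2-xTB yielded the Wiberg bond orders and the charges. In those terms the saddle point has an O6-C7 bond order of 0.29 in the transition structure and a C7-Br5 bond order of 0.49.

Which partner gives electrons? The substrate has given up charge at the saddle point, and the bromoethane has taken up charge at the saddle point.

That leaves your question about the height. Behind the energies and geometries stands a neural network potential, OrbMol v2. As for the energies, barriers count from the partners' complex, as gas-phase free energy (low modes treated after Grimme, at 298 K and 1 atm), unless said otherwise. For the step as drawn, the calculation shows a barrier of 18.0 kcal/mol. The blind forecast of 16.0 kcal/mol for the barrier was 2.0 kcal/mol too low. The path began from a single starting conformer. The potential approximates ωB97M-V/def2-TZVPD.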